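`CC(=O)[N-:2][N+:3](C)=[CH2:9].C1CC1[CH:7]=[CH2:8]>>CC(=O)[N:2]1[N:3](C)[CH2:9][C@@H:7](C2CC2)[CH2:8]1`

`CC(=O)[N-:2][N+:3](C)=[CH2:9].C=CC[CH:7]=[CH2:8]>>C=CC[C@H:7]1[CH2:9][N:3](C)[N:2](C(C)=O)[CH2:8]1`

One class holds both reactions shown: taken from left to right as drawn, either one is a 1,3-dipolar cycloaddition of an azomethine imine to an alkene.

The same azomethine imine stands on the left-hand side of both reactions: N2 carries the formal negative charge and an acetyl group, N3 carries the formal positive charge and a methyl group, and N3 is double-bonded to the methylene carbon C9. Its partner in each reaction is a terminal alkene, with C7 double-bonded to the methylene carbon C8. The right-hand side of each reaction is a single molecule. Two bonds are new there, C9-C7 and N2-C8. The C9-N3 bond drops to a single bond, the C7-C8 bond drops to a single bond, and the two formal charges are gone. N2, N3, C9, C7 and C8 now stand in one ring, in that sequence. The one group that is changed sits on C7, an atom whose bonds change: on the left-hand side C7 is an alkene carbon, on the right-hand side a ring carbon bonded to C8 and C9. The cyclopropyl member has a cyclopropyl group in that position, attached through a ring carbon. The allyl member has an allyl group, attached through its methylene carbon, which separates C7 from the group's own carbon-carbon double bond.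

The four numbers rest on the structures optimised at B3LYP-D3(BJ)/def2-SVP, on which the harmonic frequencies are computed at the same level; lower means further towards the negative; at 1.0 kcal/mol or less apart, two reaction energies are too close to call; the four reaction energies are computed at B3LYP-D3(BJ)/def2-SVP for the gas phase; right-hand side less left-hand side, taken between the separate, relaxed molecules of the two sides: that is either member's reaction energy; in the zero-point-corrected energy each molecule's electronic energy is raised by the zero-point energy of its harmonic vibrations. The reaction energies in electronic energy are -46.3 kcal/mol (the cyclopropyl member) and -48.2 kcal/mol (the allyl member), so that the allyl member lies 1.9 kcal/mol lower. In the zero-point-corrected energy the reaction energy of the cyclopropyl member is -41.6 kcal/mol and that of the allyl member -43.3 kcal/mol; the two differ by 1.7 kcal/mol, with the allyl member the lower. Subtracting the cyclopropyl member's reaction energy from the allyl member's gives the energy of a formal exchange: the allyl member's reaction forwards, the cyclopropyl member's backwards. On going from electronic energy to the zero-point-corrected energy the reaction energy of the cyclopropyl member shifts by +4.7 kcal/mol, the one of the allyl member by +4.9 kcal/mol; with its sign, the difference is -1.9 kcal/mol before and -1.7 kcal/mol after the change, 0.2 kcal/mol apart. From 146 reactions of this class 113 pairs were formed and counted: a pair's difference changes by a median of 0.3 kcal/mol, against 4.8 kcal/mol for a reaction energy alone, both as sizes; in eight pairs out of ten the change is 0.5 kcal/mol or less; a lower member can be named in electronic energy in 82 pairs: in the zero-point-corrected energy the same member is lower in 77, the other in none, and the call is too close in 5; this pair was itself counted. For a pair of the class that was not counted, estimate the difference in the zero-point-corrected energy by the one in electronic energy; eight times out of ten the two lie within 0.5 kcal/mol; in 77 of the 82 ranked pairs the lower member stays the same; one reaction energy alone shifts by 4.8 kcal/mol in the median, at least double the 0.3 kcal/mol of a difference; the accuracy of the harmonic treatment is not what these counts test. For this pair the rule is off by 0.2 kcal/mol, a miss within the 0.5 kcal/mol that covers eight pairs in ten; in electronic energy as in the zero-point-corrected energy, the lower reaction energy belongs to the allyl member.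

How often such an estimate holds was counted on some computed cases of the class; for further cases it may hold less often.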